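Five atoms make up the ring in which the bonds change at the saddle point of `Fc1ccc(/[CH:9]=[S+:5]/[O-:8])cc1.C[C:1]#[C:2]Br>>C[C:1]1=[C:2](Br)[O:8][S:5][C@H:9]1c1ccc(F)cc1`: C9, S5, O8, C2 and C1.

As drawn, from left to right, this step is a 1,3-dipolar cycloaddition of a sulfine (a thiocarbonyl oxide) to an alkyne.

What do the two partners bring to that ring? In the sulfine `[O-:8]/[S+:5]=[CH:9]/c1ccc(F)cc1`, C9 carries a hydrogen and a fluorinated phenyl ring and is joined by a double bond to S5, which bears O8. S5 has the formal positive charge and O8 the formal negative one. In the alkyne `C[C:1]#[C:2]Br`, C1 carries a methyl group and C2 carries bromine.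

Which bonds change? Two bonds form: C9-C1 and O8-C2. C9-S5 drops to a single bond, and C1-C2 drops to a double bond. The product `C[C:1]1=[C:2](Br)[O:8][S:5][C@H:9]1c1ccc(F)cc1` is drawn with a five-membered ring in which S5 stays bonded to O8 and C2 bears both O8 and the bromine.

The saddle point and the minima on both sides were optimised at B3LYP-D3(BJ)/def2-SVP, and every other level named below is a single point on those geometries. How high is the barrier at the level of the geometries? Barriers are counted from the separated molecules; unless something else is named they are given in electronic energy, in the gas phase, at B3LYP-D3(BJ)/def2-SVP. For this step the calculation gives an 11.6 kcal/mol barrier in electronic energy above the separated molecules at B3LYP-D3(BJ)/def2-SVP in the gas phase.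

What do the other levels give for the barrier? The next level in line has an 18.3 kcal/mol barrier in electronic energy above the separated molecules at B3LYP-D3(BJ)/def2-TZVP//B3LYP-D3(BJ)/def2-SVP in the gas phase. Then comes an 11.5 kcal/mol barrier in electronic energy above the separated molecules at PBE0-D3(BJ)/def2-SVP//B3LYP-D3(BJ)/def2-SVP in the gas phase. A fourth level yields a 16.6 kcal/mol barrier in electronic energy above the separated molecules at ωB97X-D/def2-SVP//B3LYP-D3(BJ)/def2-SVP in the gas phase. The last one brings a 23.8 kcal/mol barrier in electronic energy above the separated molecules at ωB97X-D/def2-TZVP//B3LYP-D3(BJ)/def2-SVP in the gas phase.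

What becomes of the reaction energy across the same levels? The geometries' own level has a -63.7 kcal/mol reaction energy in electronic energy between the separate, relaxed molecules of the two sides at B3LYP-D3(BJ)/def2-SVP in the gas phase. Next stands a -46.7 kcal/mol reaction energy in electronic energy between the separate, relaxed molecules of the two sides at B3LYP-D3(BJ)/def2-TZVP//B3LYP-D3(BJ)/def2-SVP in the gas phase. Then comes a -70.6 kcal/mol reaction energy in electronic energy between the separate, relaxed molecules of the two sides at PBE0-D3(BJ)/def2-SVP//B3LYP-D3(BJ)/def2-SVP in the gas phase. The fourth entry is a -68.6 kcal/mol reaction energy in electronic energy between the separate, relaxed molecules of the two sides at ωB97X-D/def2-SVP//B3LYP-D3(BJ)/def2-SVP in the gas phase. The series closes with a -51.5 kcal/mol reaction energy in electronic energy between the separate, relaxed molecules of the two sides at ωB97X-D/def2-TZVP//B3LYP-D3(BJ)/def2-SVP in the gas phase.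

How far does each barrier stand from that of the geometries' own level? Taking the levels in the same order, going from B3LYP-D3(BJ)/def2-SVP to B3LYP-D3(BJ)/def2-TZVP//B3LYP-D3(BJ)/def2-SVP, in electronic energy in the gas phase, raises the barrier, counted from the separated molecules, by 6.8 kcal/mol. Next, going from B3LYP-D3(BJ)/def2-SVP to PBE0-D3(BJ)/def2-SVP//B3LYP-D3(BJ)/def2-SVP, in electronic energy in the gas phase, moves the barrier, counted from the separated molecules, by 0.0 kcal/mol, which counts as about the same. For the third comparison, going from B3LYP-D3(BJ)/def2-SVP to ωB97X-D/def2-SVP//B3LYP-D3(BJ)/def2-SVP, in electronic energy in the gas phase, raises the barrier, counted from the separated molecules, by 5.1 kcal/mol. And for the last, going from B3LYP-D3(BJ)/def2-SVP to ωB97X-D/def2-TZVP//B3LYP-D3(BJ)/def2-SVP, in electronic energy in the gas phase, raises the barrier, counted from the separated molecules, by 12.2 kcal/mol.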